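Start with what sits where. The diene is `C[C:5]1=[CH:7]C[CH:2]=[CH:1]1`, a five-membered ring with a methyl group on C5. C7 is the terminus next to that methyl-bearing carbon, C2 is the other terminus, and a ring methylene joins the two. The partner is `O=C[C:4](Br)=[CH2:6]`: C4 carries both the bromine and the aldehyde group, and C6 is an unsubstituted methylene end. In the product `C[C:5]1=[CH:1][C@@H:2]2C[C@H:7]1[C@@:4](Br)(C=O)[CH2:6]2` two new bonds are drawn: C7-C4 forms and C2-C6 forms. C7-C5 drops to a single bond, C1-C2 drops to a single bond, C4-C6 drops to a single bond, and C5-C1 rises to a double bond. The reacting atoms form a ring of six at the transition state, which is the exo one, with the aldehyde's carbonyl group s-cis to the reacting C4-C6 double bond.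

What would one say from the structures alone? The forecaster reasoned that the aldehyde group and the bromine on C4 make the alkene a good acceptor. It reasoned that the methyl group on C5 raises the donor orbital of the diene. The forecaster thought that a cyclic diene should react easily since its termini are already fixed in the needed shape. It expected the exo arrangement and the methyl group near C7 to add something to the climb. For the reaction energy, the forecaster argued that trading two pi bonds for two sigma bonds should release plenty of energy.

Convention for my own later reference: what follows is electronic energy at ωB97M-V/def2-TZVP on geometries from B3LYP-D3(BJ)/def2-SVP in the gas phase wherever nothing else is named, with each barrier counted from the separated molecules. With that fixed, the saddle point has a 10.5 kcal/mol barrier in electronic energy above the separated molecules at ωB97M-V/def2-TZVP//B3LYP-D3(BJ)/def2-SVP in the gas phase. On the height of the climb, the blind forecast of 14.0 kcal/mol for the barrier in electronic energy above the separated molecules at ωB97M-V/def2-TZVP//B3LYP-D3(BJ)/def2-SVP in the gas phase came out 3.5 kcal/mol too high. The product side is described by a reaction energy in electronic energy between the separate, relaxed molecules of the two sides at ωB97M-V/def2-TZVP//B3LYP-D3(BJ)/def2-SVP in the gas phase that comes to -32.7 kcal/mol. The blind forecast of -32.0 kcal/mol for the reaction energy in electronic energy between the separate, relaxed molecules of the two sides at ωB97M-V/def2-TZVP//B3LYP-D3(BJ)/def2-SVP in the gas phase came out 0.7 kcal/mol too high, which counts as a hit.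

Now the same saddle point quoted in other kinds of energy. First correction: going from electronic energy to electronic energy with zero-point energy at B3LYP-D3(BJ)/def2-SVP in the gas phase raises the barrier, counted from the separated molecules, by 1.8 kcal/mol. The enthalpy of activation is the enthalpy of the transition state minus that of the starting molecules, meaning electronic energy plus zero-point and thermal terms. Here going from electronic energy to enthalpy at B3LYP-D3(BJ)/def2-SVP in the gas phase raises the barrier, counted from the separated molecules, by 1.3 kcal/mol. The next step on the ladder is the free energy, where going from electronic energy to free energy (harmonic, 1 atm) at B3LYP-D3(BJ)/def2-SVP in the gas phase raises the barrier, counted from the separated molecules, by 14.8 kcal/mol. That lands on a 25.3 kcal/mol barrier in free energy (harmonic, 1 atm) above the separated molecules at ωB97M-V/def2-TZVP//B3LYP-D3(BJ)/def2-SVP in the gas phase. Changing only the standard state, I get a 23.4 kcal/mol barrier in free energy (harmonic, 1 M) above the separated molecules at ωB97M-V/def2-TZVP//B3LYP-D3(BJ)/def2-SVP in the gas phase. Treating the low modes differently, the calculation has a 26.0 kcal/mol barrier in free energy (low modes after Grimme, 1 atm) above the separated molecules at ωB97M-V/def2-TZVP//B3LYP-D3(BJ)/def2-SVP in the gas phase. With both changes made at once, the entry in my notes is a 24.1 kcal/mol barrier in free energy (low modes after Grimme, 1 M) above the separated molecules at ωB97M-V/def2-TZVP//B3LYP-D3(BJ)/def2-SVP in the gas phase.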